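`[Au+:3]<-1(<-[C:5](#[C:1]1c1c([NH2:4])ncc2[nH]c3ccccc3c21)C)<-[P:2](C(C)C)(C(C)C)C(C)C`

Next to the metal Au3 sit P2 and the alkyne C1-C5, held side-on. `[Au+:3]<-1(<-[C:5](#[C:1]1c1c([NH2:4])ncc2[nH]c3ccccc3c21)C)<-[P:2](C(C)C)(C(C)C)C(C)C>>[Au:3]([C:1]1c2c(ncc3c2c2c([nH]3)cccc2)[NH2+:4][C:5]=1C)<-[P:2](C(C)C)(C(C)C)C(C)C`

In the starting complex Au3 holds triisopropylphosphine. C5 carries a methyl group, and C1 sits on a fused pyridine and indole framework, on the ring carbon beside the one that bears the amino group N4. What happens here is the closure of a five-membered ring by a neighbouring heteroatom on a gold-bound alkyne. By the drawing, C5-N4 forms, and Au3-C5 breaks. The origin of the coordinates and energies is a neural network potential named OrbMol v2. The system holds one positive charge overall, and no counterion was included.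

The forecaster saw the drawing, the kind of step, the method and a note on the starting form, but no number. The forecaster judged the phosphine a strong, bulky donor that softened the metal's pull, leaving the alkyne well held but only moderately activated, and it reasoned that the climb began from a deep minimum. It expected the metal to slip along the triple bond towards a single bond to C1, opening C5 to attack and stretching Au3-C5 considerably. It reasoned that the methyl on C5 stabilised the growing positive character there, at the cost of slight crowding. It judged N4 a weak nucleophile, its lone pair shared with the electron-poor pyridine-like ring, with only a little help from the indole part. It also expected the alkyne to bend inward to close the tight ring, and on these grounds it looked for a moderate barrier and a fairly late saddle point. It weighed the new carbon-nitrogen sigma bond, the strong metal-vinyl bond and the aromatic-like framework against the lost conjugation of N4 and an ammonium charge with no base to relieve it, and it judged that these nearly cancelled, leaving the step slightly downhill.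

OrbMol v2 aims to copy ωB97M-V/def2-TZVPD, and a small network taught at this level on similar steps corrected its electronic energies. The electronic energies hold no zero-point energy. Barriers count from the first minimum, in gas-phase electronic energy, except where stated. The path crosses a saddle point 19.5 kcal/mol above the start in electronic energy. The path was followed from a single starting conformer. The guess for the barrier in electronic energy, 16.0 kcal/mol, proved 3.5 kcal/mol too low. The second minimum sits 4.7 kcal/mol below the first in electronic energy. On end minus start in electronic energy the forecaster named -2.0 kcal/mol, which is 2.7 kcal/mol too high. The product form has an activation barrier of 24.2 kcal/mol in electronic energy for the way back. The correction enters the electronic energy only, and the thermal terms are the potential's own. The step carries a free energy barrier of 20.0 kcal/mol at 298 K and one atmosphere (Grimme's treatment of low modes). The free energy of the step at 298 K comes to -0.8 kcal/mol.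

Au3-C5 is 2.66 Å at the saddle, against 2.31 Å in the reactant form and 3.02 Å in the product form. The guess for Au3-C5 at the saddle point, 2.80 Å, turned out 0.14 Å too long. C5-N4 goes from 2.28 Å at the transition state to 1.51 Å in the product form. The guess for C5-N4 in the transition state, 2.00 Å, was 0.28 Å too short. Au3-C1 runs from 2.31 Å in the reactant form to 2.12 Å at the transition state and to 2.07 Å in the product form. At the saddle point C1-C5 measures 1.26 Å; it is 1.23 Å in the reactant form and 1.34 Å in the product form. The angle Au3-C1-C5 passes from 75° through 101° at the transition state to 124°. The angle P2-Au3-C1 passes from 173° in the transition state to 178° in the product form.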